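When the substrate meets the fluorophenyl nitrile oxide, which bonds change, what do they look like at the transition state, and how high does the barrier lie?

The reaction as drawn is `C1(=O)[C@@H](OC([CH:1]=[CH2:4])=O)[C@H](c2ccc(cc2)OC(=O)C=C)N1SC.c1cc(ccc1F)[C:6]#[N+:9][O-:3]>>c1(ccc(OC(=O)C=C)cc1)[C@H]1[C@@H](C(N1SC)=O)OC([C@H:1]1[CH2:4][C:6](c2ccc(cc2)F)=[N:9][O:3]1)=O`. The reaction is a cycloaddition of a nitrile oxide to a terminal alkene.

The substrate, `O(C(=O)[CH:1]=[CH2:4])[C@@H]1C(=O)N([C@H]1c1ccc(OC(=O)C=C)cc1)SC`, holds two terminal alkene units, and each belongs to an ester. The labels mark the unit whose ester oxygen is attached to the four-membered ring. The other unit, attached through its ester oxygen to the benzene ring, is intact in the product. The four-membered ring also bears a carbonyl group, and its nitrogen carries a sulfur with a methyl group. In the reacting alkene, C1 bears the ester carbonyl group and C4 is the methylene end.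

The fluorophenyl nitrile oxide, `Fc1ccc([C:6]#[N+:9][O-:3])cc1`, has C6 triple-bonded to N9, with a formal positive charge on N9 and a formal negative charge on O3. C6 also bears the fluorinated benzene ring.

Reading across to the product, C4-C6 forms and C1-O3 forms. C1-C4 becomes a single bond, and C6-N9 drops to a double bond. N9 and O3 carry no formal charges in the product, which holds a new five-membered ring.

That leaves the energies: how high does the barrier lie, and where does the step finish?

OrbMol v2 (a neural network potential) gave the energies and coordinates. The potential was trained to match ωB97M-V/def2-TZVPD. A small network taught on related steps at the potential's target DFT level corrected geometries and energies alike. The scale is gas-phase electronic energy, from the complex of both partners.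

Now the transition state. In what follows, GFN2-xTB yielded both the charges and the Wiberg bond orders. How long are the two forming bonds in this structure, and which of them has the greater bond order? The transition state shows lengths of 2.09 Å for C4-C6 and 2.29 Å for C1-O3. For comparison, the product has a C4-C6 separation of 1.51 Å at the path's product end and C1-O3 at 1.44 Å at the path's product end.

Returning to the transition state, the optimised structure has C4-C6 with a bond order of 0.31 at the transition state and C1-O3 with a bond order of 0.18.

What bond orders do the reacting multiple bonds and the nitrogen-oxygen bond have in the same structure? The alkene part has C1-C4 with a bond order of 1.62. The nitrile oxide part has C6-N9 with a bond order of 2.06 and N9-O3 with a bond order of 1.38.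

The computation returns a 17.9 kcal/mol barrier. For the step as a whole, there is a reaction energy of -36.5 kcal/mol from the first minimum to the last. The barrier starts from one conformer and arrangement of the partners, and a lower one is not ruled out.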